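The ring in which the bonds change holds five reacting atoms at the saddle point of this reaction: `C[N-:4][N+:6]#[C:7]C(F)(F)F.CO[C:8]#[CH:9]>>CO[c:8]1[c:7](C(F)(F)F)[n:6][n:4](C)[cH:9]1`. As drawn, from left to right, this step is a 1,3-dipolar cycloaddition of a nitrile imine to an alkyne. In `C[N-:4][N+:6]#[C:7]C(F)(F)F` the atoms N4, N6 and C7 form a chain of three. N4 stands at one end of that chain, where it carries a methyl group and the formal negative charge. N6 stands in the middle, carries the formal positive charge and has no substituent of its own. C7 stands at the other end, is joined to N6 by a triple bond and carries a trifluoromethyl group. The other molecule, `CO[C:8]#[CH:9]`, brings two carbons joined by a triple bond. C8 carries a methoxy group, attached through its oxygen, and C9 is the end carbon and carries one hydrogen.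

Two bonds form in this step, and each joins one molecule to the other. C7-C8 is a new bond between the carbon with the trifluoromethyl group and the carbon with the methoxy group. N4-C9 is a new bond between the nitrogen with the methyl group and the carbon with the hydrogen. C7-N6 and C8-C9 are triple bonds on the left of the drawn reaction; on the right both are bonds of a ring, and neither is triple. The product, `CO[c:8]1[cH:9][n:4](C)[n:6][c:7]1C(F)(F)F`, has a new ring of five atoms and shows no formal charges. In this ring N4 bears the methyl group, N6 bears no substituent, C7 the trifluoromethyl group, C8 the methoxy group and C9 its hydrogen.

Counted from the separated molecules; in this class two molecules meet at the saddle point; all at B3LYP-D3(BJ)/def2-SVP, geometries and harmonic frequencies too, as ideal gases at 298.15 K and 1 atm each. Added here are the changes in zero-point energy and thermal enthalpy and the entropy term, which is minus the temperature times the change in entropy. A correction of +13.2 kcal/mol leads from 4.9 kcal/mol in electronic energy to 18.1 kcal/mol in free energy. By itself the entropy term is +13.1 kcal/mol: two molecules that moved freely are one unit at the saddle point, and that motion is now vibration. 108 reactions counted for the class: a median correction of +12.3 kcal/mol, four in five between +11.3 kcal/mol and +13.9 kcal/mol; here it lies inside that range. What to try on a further reaction of the class: add 12.3 kcal/mol, allow a margin of 1.6 kcal/mol; at least four cases in five stayed inside that. 4.9 kcal/mol plus 12.3 kcal/mol makes 17.2 kcal/mol; computed: 18.1 kcal/mol; the gap, 0.9 kcal/mol, lies inside the margin.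

How often such an estimate holds was counted on some computed cases of the class; for further cases it may hold less often.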